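`[CH:7]#[N+:4][CH2-:3].C1COC(C[C:9]#[CH:2])O1>>C1COC(C[C:9]2=[CH:2][CH2:3][N:4]=[CH:7]2)O1`

`[CH:7]#[N+:4][CH2-:3].COC(=O)CC[C:9]#[CH:2]>>COC(=O)CC[C:9]1=[CH:2][CH2:3][N:4]=[CH:7]1`

As drawn, from left to right, either reaction is a 1,3-dipolar cycloaddition of a nitrile ylide to an alkyne.

The single change between the two structures lies in the alkyne: the 1,3-dioxolan-2-yl member carries a 1,3-dioxolan-2-yl ring where the (methoxycarbonyl)methyl member carries a (methoxycarbonyl)methyl group. The nitrile ylide is the same molecule in both reactions: its carbon C7 bears one hydrogen and is triple-bonded to N4, and N4 is joined to the methylene carbon C3, with the positive formal charge on N4 and the negative one on C3. Each alkyne is terminal, with C2 bearing the hydrogen and C9 bearing a methylene linker. That linker carries the changed group, so the group stands on no atom that gains a bond but on an atom next to one, with the linker carbon between it and C9. Two bonds form in both reactions, C7-C9 and C3-C2, and no bond breaks. C9-C2, a triple bond in the alkyne, drops to a double bond in the product, and so does C7-N4, a triple bond in the nitrile ylide. Each product has a five-membered ring of four carbon atoms and one nitrogen atom. The side chain stays on C9, now a ring atom between C7 and C2.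

No lower barrier is named where the two lie within 1.0 kcal/mol; the barriers are told in electronic energy, all of them at B3LYP-D3(BJ)/def2-SVP; each structure is the one optimised in the gas phase, and the solvent model is laid on it by a single point; for either member a barrier is the height above the separated molecules.

For the 1,3-dioxolan-2-yl member the barrier in the gas phase is 7.8 kcal/mol, for the (methoxycarbonyl)methyl member it is 6.3 kcal/mol; the gap is 1.5 kcal/mol, and the lower barrier is the (methoxycarbonyl)methyl member's.

In a conductor-like polarizable continuum model of toluene the barrier is 8.8 kcal/mol for the 1,3-dioxolan-2-yl member and 7.7 kcal/mol for the (methoxycarbonyl)methyl member; the (methoxycarbonyl)methyl member's is the lower by 1.1 kcal/mol.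

Between the gas phase and the conductor-like model of toluene the two barriers move by +1.0 kcal/mol (the 1,3-dioxolan-2-yl member) and +1.4 kcal/mol (the (methoxycarbonyl)methyl member); the gap, the (methoxycarbonyl)methyl member's barrier less the 1,3-dioxolan-2-yl member's, goes from -1.5 kcal/mol to -1.1 kcal/mol: a move of 0.4 kcal/mol.

Taking the counted pairs of the class together, 136 pairs of 153 reactions, a gap moves by 0.3 kcal/mol in the median where a barrier moves by 1.0 kcal/mol (sizes alone), and by 0.5 kcal/mol or less in eight pairs of ten; of the 99 pairs whose gap is called in the gas phase, the order is kept in the conductor-like model of toluene by 94, turned round by none and too close to call for 5; this pair is among those counted.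

When a further pair of the class is taken up, take the gap in the gas phase as the estimate of the gap in the conductor-like model of toluene, usually to within 0.5 kcal/mol; a barrier by itself moves by 1.0 kcal/mol in the median, at least twice as far as a gap (0.3 kcal/mol); the 0.5 kcal/mol comes from the spread of the gaps' moves and holds nothing of the error of the continuum model.

The gap of this pair moves by 0.4 kcal/mol, which lies within the 0.5 kcal/mol of eight in ten; and the order stands: the lower barrier is the (methoxycarbonyl)methyl member's in the gas phase and in the conductor-like model of toluene.

How often such an estimate holds was counted on some computed cases of the class; for further cases it may hold less often.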